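`CC[N+:1](=[CH2:2])[C-:3](C#N)[C:5](C(OC)OC)=[O:8]`

An ethyl group on N1, a cyano group on C3 and a dimethoxymethyl group on C5: these are what you read off at the reacting atoms of the step as drawn, `CC[N+:1](=[CH2:2])[C-:3](C#N)[C:5](C(OC)OC)=[O:8]>>CC[N:1]1[CH2:2][O:8][C:5](C(OC)OC)=[C:3]1C#N`. As drawn, from left to right, this step is a ring closure of an acyl azomethine ylide to a 4-oxazoline. What do you have on the left? One open-chain molecule with two formal charges, plus on N1 and minus on C3. N1 carries a double bond to the methylene carbon C2, and the carbonyl carbon C5, bonded to C3, carries a double bond to its oxygen, O8. And on the right? One neutral molecule, holding a five-membered ring. Which bond is new? C2-O8 forms, and it joins the methylene carbon to the carbonyl oxygen. Which bonds are gone? As drawn, none breaks outright: the other changes are changes of bond order. C3-C5 rises to a double bond. C5-O8 drops to a single bond. N1-C2 drops to a single bond. Where have the charges gone? N1 and C3 carry no formal charge on the right. The two reaction energies told here are taken between the reactant and the product, each at its lowest located minimum, as the product side's energy less the reactant side's; throughout this class one molecule becomes another; a single level serves throughout, B3LYP-D3(BJ)/def2-SVP in the gas phase, for geometries and harmonic frequencies too; 298.15 K, every species an ideal gas at 1 atm; the entropy term means minus the temperature times the entropy of the product side less that of the reactant side, so lost entropy shows as a plus. This step has an electronic reaction energy of -3.3 kcal/mol; in free energy it stands at -2.2 kcal/mol: a correction of +1.1 kcal/mol. +0.4 kcal/mol is the entropy term by itself: with the count of molecules unchanged, translation carries over and rotation nearly so; the rest of the correction, +0.7 kcal/mol, is zero-point energy and thermal enthalpy. Taking every class together, over 17,607 computed steps in which one molecule becomes another, none larger than 26 non-hydrogen atoms, the correction has a median of +0.1 kcal/mol, and four in five lie between -1.6 kcal/mol and +3.1 kcal/mol; where no class is known, the rule by the count of molecules adds nothing to the electronic reaction energy; keep a margin of 3.0 kcal/mol. Counting this class alone, 55 steps give a median correction of +1.3 kcal/mol, four in five between +0.8 kcal/mol and +1.8 kcal/mol; the step told here stands inside that range. The class's own rule puts the reaction energy in free energy of a further step of the class at its electronic reaction energy plus 1.3 kcal/mol, margin 0.5 kcal/mol, that range's farthest reach from its median, which covers at least four in five of the counted steps; it is the correction's spread that the margin measures: how accurate the reaction energy is at this level is another matter. Here the rule by the count of molecules leaves -3.3 kcal/mol as it stands, and the calculation gives -2.2 kcal/mol: a gap of 1.1 kcal/mol, inside that rule's margin of 3.0 kcal/mol. With the class's median instead, -3.3 kcal/mol plus 1.3 kcal/mol makes -2.0 kcal/mol, 0.2 kcal/mol away from the computed -2.2 kcal/mol, inside the class's margin of 0.5 kcal/mol; here the class's rule comes nearer.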